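`CN=[C:5]=[N:4]c1ccccc1OC.C[C:8](=[O:7])[OH:6]`

Question: what does the group on N4 do to the addition of the acid across the N4-C5 bond, and to the transition state of that step?

The single change is the group on N4. The 2-methoxyphenyl member has a benzene ring there, with a methoxy group on the ring carbon next to the one bonded to N4, and the isopropyl member has a branched three-carbon group there. The two partners are `CN=C=Nc1ccccc1OC` and `CN=C=NC(C)C`, each with a methyl group on the other nitrogen, and both meet the same acid, `C[C:8](=[O:7])[OH:6]`. The step for the 2-methoxyphenyl member is drawn as `CN=[C:5]=[N:4]c1ccccc1OC.C[C:8](=[O:7])[OH:6]>>C/N=[C:5](/[NH:4]c1ccccc1OC)[O:7][C:8](C)=[O:6]`, and the isopropyl member uses the same named atoms.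

Reading the drawing, H6 moves from O6 to N4 and O7 bonds to C5: N4-H6 and C5-O7 form, and O6-H6 breaks. N4-C5 drops to a single bond, O7-C8 drops to a single bond, and C8-O6 rises to a double bond. The varied group stands on N4, an atom that gains a bond, and one bond away from C5, which gains one too.

Three questions are open. How high is the barrier in each member? How far has each bond come at each transition state? Where does each step end?

Energies are given in electronic energy at ωB97M-V/def2-TZVP//B3LYP-D3(BJ)/def2-SVP in the gas phase and a barrier is counted from the separated molecules, unless something else is named. For this pair, from the isopropyl member to the 2-methoxyphenyl member the barrier in electronic energy above the separated molecules at ωB97M-V/def2-TZVP//B3LYP-D3(BJ)/def2-SVP in the gas phase goes up by 3.3 kcal/mol, from 6.8 kcal/mol to 10.1 kcal/mol.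

Now the transition states, one member beside the other. By bond order is meant the Wiberg bond order in the IAO basis, at B3LYP-D3(BJ)/def2-SVP. The transition state is central in both members. The change stands on N4. The bond to ask about next is N4-H6, the new bond on that atom; then O6-H6, the other bond of the same hydrogen; then C5-O7, the new bond on the neighbouring carbon. The optimised structures show lengths of 1.16 Å for N4-H6 and 2.04 Å for C5-O7 and 1.34 Å for O6-H6 at the transition state of the 2-methoxyphenyl member and lengths of 1.15 Å for N4-H6 and 2.10 Å for C5-O7 and 1.37 Å for O6-H6 at the transition state of the isopropyl member. Set side by side, the two members are about the same in the N4-H6 distance, the O6-H6 distance, the share of its change in bond order that N4-H6 has made, the share of its change in bond order that C5-O7 has made and the share of its change in bond order that O6-H6 has made, all at the transition state. For the new carbon-oxygen bond, C5-O7 at the transition state of the 2-methoxyphenyl member, 2.04 Å, is shorter than that bond at the transition state of the isopropyl member, 2.10 Å.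

Within each member, how do the three bonds rank? O6-H6 and N4-H6 are about equally far along at the transition state of the 2-methoxyphenyl member, and at the transition state of the 2-methoxyphenyl member, N4-H6 is further along than C5-O7. At the transition state of the isopropyl member, O6-H6 and N4-H6 are about equally far along, and N4-H6 is further along than C5-O7 at the transition state of the isopropyl member.

Where does each step end? The reaction energy in electronic energy between the separate, relaxed molecules of the two sides at ωB97M-V/def2-TZVP//B3LYP-D3(BJ)/def2-SVP in the gas phase for the 2-methoxyphenyl member, -16.4 kcal/mol, is higher than that for the isopropyl member, -17.9 kcal/mol.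

One further pair of barriers remains for the reader to set beside the first. The barrier in electronic energy above the separated molecules at B3LYP-D3(BJ)/def2-SVP in the gas phase for the 2-methoxyphenyl member, 5.1 kcal/mol, is higher than that for the isopropyl member, 0.4 kcal/mol.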